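In `C[C:3](N[N:5](C)[C:8]#N)=[O:6]>>C[C:3]1([O:6][C:8]#N)N[N:5]1C` the bonds to be made are N5-C3 and C8-O6, and the bond to be broken is N5-C8. By its class are meant the steps of two public data sets, computed anew, that share its pattern of bonds formed, broken and changed in order between the same elements.

Both sides hold the same atoms, and this is the rearrangement of a single neutral molecule, with no formal charge drawn on either side. The reactant is an open-chain hydrazide. C3 is its carbonyl carbon: it carries a methyl group, a double bond to O6 and a nitrogen that bears one hydrogen. That nitrogen is bonded to N5. N5 carries a methyl group and a cyano group, and C8 is the carbon of that cyano group, joined to N5 by a single bond and to its own unlabelled nitrogen by a triple bond. O6 is a terminal atom, bonded to C3 alone.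

The cyano group moves from N5 to O6 in this step: N5-C8 breaks and C8-O6 forms. N5 receives C3 as its new partner as N5-C3 forms, and C3-O6 drops to a single bond. At the saddle point the reacting atoms N5, C3, O6 and C8 form a ring of four atoms. The methyl groups, the hydrogen on nitrogen, the bond between the two nitrogens and the triple bond of the cyano group all stay in place.

The product is a diaziridine, with a new three-membered ring made of C3 and the two nitrogens. C3 now bears the methyl group, both ring nitrogens and O6, and O6 carries the cyano group as a cyanate.

Both barriers are electronic energies in the gas phase, counted from the minimum at the reactant end of the path, on geometries from B3LYP-D3(BJ)/def2-SVP. 74.2 kcal/mol at M06-2X/def2-TZVP, 74.2 kcal/mol at ωB97M-V/def2-TZVP: this step's barrier moves by 0.0 kcal/mol between the two. The class's own record, 96 steps computed alike: a median move of -0.6 kcal/mol, eight of ten from -2.4 kcal/mol to +0.5 kcal/mol: this step lies inside that span. For a next step of this class computed alike: add the class's median to the barrier at M06-2X/def2-TZVP and allow for 1.8 kcal/mol: in eight of ten or more of these steps the sum lay that near the barrier at ωB97M-V/def2-TZVP. For this step the sum is 73.6 kcal/mol and the barrier at ωB97M-V/def2-TZVP 74.2 kcal/mol: 0.6 kcal/mol apart, within the allowance; with nothing added the two barriers lie 0.0 kcal/mol apart; this step is one of the 96 steps counted.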